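Notes to self on this step. The forecaster saw the drawn structures, the bonds that change, the level, the medium and the question, and nothing of the calculation's numbers. The step as drawn is `COC(=O)[C:8]1=[C:5](C(F)(F)F)[C@H:7]2[CH:10]=[CH:11][C@@H:4]1[CH2:3][CH2:1]2>>COC(=O)[c:8]1[c:5](C(F)(F)F)[cH:7][cH:10][cH:11][cH:4]1.[CH2:3]=[CH2:1]`.

As drawn, from left to right, this step is a retro-Diels-Alder loss of an alkene from a bicyclooctadiene to an arene.

Reading the drawing: in the reactant, C7 and C4 are the two bridgeheads, and three bridges run between them. One bridge is the double bond C5-C8, one is the double bond C11-C10, and one is the saturated pair C1 and C3. The ester group sits on C8 and the trifluoromethyl group on C5, so one double bond carries both substituents. Two bonds break, C7-C1 and C4-C3. C3 and C1 leave as ethylene, and the six remaining carbons form the benzene ring of the product, with the ester group and the trifluoromethyl group on neighbouring ring carbons.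

The forecaster judged the step strongly exothermic, with the new benzene ring as its driving force. It reasoned that this would put the transition state early on the path. The forecaster reasoned that fragmentations of this skeleton would give a guide to the barrier, and it guessed a single figure. The forecaster reasoned that the trifluoromethyl group beside C7 would let C7-C1 stretch a little beyond C4-C3. It guessed one figure for each of the two breaking bonds.

Now the calculation. The saddle point carries a single imaginary frequency of 544i cm-1, and the path has a single stage. Start with the bridge bond on the C7 side: the reactant has C7-C1 measuring 1.57 Å at the reactant end of the path, and the saddle point has C7-C1 measuring 2.12 Å at the transition state. The forecast of 2.24 Å for C7-C1 came out 0.12 Å too long, which counts as a hit.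

On the C4 side, the reactant has C4-C3 measuring 1.57 Å at the reactant end of the path, and the saddle point has C4-C3 measuring 2.07 Å at the transition state. The forecast of 2.18 Å for C4-C3 came out 0.11 Å too long, which counts as a hit. Side by side, C4-C3 at the transition state, 2.07 Å, is shorter than C7-C1, 2.12 Å. In the imaginary mode, C7-C1 makes up 47% of the stretching of the two breaking bonds in the imaginary mode, and C4-C3 makes up 53% of the stretching of the two breaking bonds in the imaginary mode.

Bond orders next. Charges are IAO charges and bond orders are Wiberg bond orders in the IAO basis, at B3LYP-D3(BJ)/def2-SVP. The saddle point has a bond order of 0.46 for C7-C1 at the transition state and a bond order of 0.48 for C4-C3. C7-C1 has covered 52% of the way to its product bond order, and C4-C3 has covered 50% of the way to its product bond order. The two breaking bonds have made 51% of their change in bond order on average, with a synchronicity of 0.98 at the transition state. The blind forecast that the transition state would be early does not hold: the saddle point is central.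

Of the ring bonds, the saddle point has a bond order of 1.20 for C7-C5 at the transition state, a bond order of 1.20 for C7-C10 and a bond order of 1.55 for C5-C8. Next to them stand a bond order of 1.18 for C8-C4, a bond order of 1.20 for C4-C11 and a bond order of 1.67 for C11-C10. The departing pair has a bond order of 1.43 for C3-C1.

Charges on that pair: the reactant has a charge of -0.23 e on C3 at the reactant end of the path, and the saddle point has a charge of -0.27 e on C3 at the transition state. Its partner has a charge of -0.23 e on C1 at the reactant end of the path, and the saddle point has a charge of -0.27 e on C1 at the transition state.

How high is all this? The level is ωB97M-V/def2-TZVP//B3LYP-D3(BJ)/def2-SVP in the gas phase and the energies are given in electronic energy, unless something else is named; a barrier is counted from the reactant at its lowest located minimum. For the step as a whole, the calculation has a 4.5 kcal/mol reaction energy in electronic energy between the separate, relaxed molecules of the two sides at ωB97M-V/def2-TZVP//B3LYP-D3(BJ)/def2-SVP in the gas phase. At this level, the reaction energy came out higher than the blind forecast of a strongly exothermic step. For the climb itself, keeping the structures of the saddle point and of the minima on both sides as B3LYP-D3(BJ)/def2-SVP gave them, the barrier in electronic energy above the reactant at its lowest located minimum in the gas phase is 28.5 kcal/mol at B3LYP-D3(BJ)/def2-SVP, 28.2 kcal/mol at B3LYP-D3(BJ)/6-31G(d), 31.9 kcal/mol at M06-2X/6-311+G(d,p), 35.7 kcal/mol at ωB97X-D/6-311+G(d,p) and 34.8 kcal/mol at ωB97M-V/def2-TZVP. The blind forecast of 36.0 kcal/mol for the barrier in electronic energy above the reactant at its lowest located minimum at ωB97M-V/def2-TZVP//B3LYP-D3(BJ)/def2-SVP in the gas phase came out 1.2 kcal/mol too high, which counts as a hit.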